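The ring of atoms in which the bonds change has five members at the saddle point of the reaction `[CH:5]#[N+:8][O-:9].C[C:2](C)=[CH:6]C=O>>C[C:2]1(C)[O:9][N:8]=[CH:5][C@H:6]1C=O`: C5, N8 and O9 come from the nitrile oxide `C#[N+][O-]`, and C2 and C6 come from the unsaturated aldehyde `CC(C)=CC=O`. In the transition state the aldehyde's carbonyl group is s-trans to the reacting double bond C6-C2.

Take the nitrile oxide as drawn. Its three heavy atoms form a chain: C5, which carries one hydrogen, is triple-bonded to N8, and N8 is single-bonded to O9. N8 bears a formal positive charge and O9 a formal negative one. The ends of this chain are C5 and O9.

The other partner offers the double bond C6-C2. C2 carries two methyl groups and no hydrogen. C6 carries one hydrogen and the formyl group, whose carbon-oxygen double bond stands unchanged in the product.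

Two pairings of chain ends with carbons can be drawn, and the product `C[C:2]1(C)[O:9][N:8]=[CH:5][C@H:6]1C=O` shows which one this step takes. The new bond C5-C6 links the chain's carbon end to the carbon with the formyl group, and the new bond O9-C2 links its oxygen end to the carbon with the two methyl groups. Both new bonds belong to the same step.

Walking around the product, the five-membered ring runs from C2 through O9, N8, C5 and C6 back to C2. N8 has a double bond to C5 and a single bond to O9, and every atom of the product is drawn neutral. C6 is a stereocentre, drawn with one configuration.

No structure was relaxed in a solvent: each number there rests on single points at the gas-phase geometries and is set against the gas phase; energies are electronic, at B3LYP-D3(BJ)/def2-SVP, the barrier counted from the complex of the two partners; 0.5 kcal/mol or less counts as about the same. The calculation gives this addition a barrier of 16.9 kcal/mol in the gas phase. In the conductor-like model acetonitrile lowers the barrier by 1.0 kcal/mol and toluene lowers it by 0.5 kcal/mol: the second counts as about the same as in the gas phase. In SMD acetonitrile lowers the barrier by 1.6 kcal/mol and toluene lowers it by 0.7 kcal/mol. The two continuum models part most for acetonitrile: SMD gives a barrier 0.6 kcal/mol lower than the conductor-like model. By charge is meant the IAO charge. The labelled atoms are C2 and C6 of the carbon-carbon double bond and C5, N8 and O9 of the nitrile oxide as drawn: C5-C6 and O9-C2 form, C5-N8 drops to a double bond, C6-C2 drops to a single bond, and N8-O9 is drawn single on both sides. At the transition state the labelled atoms bear 0.21 e less charge, signs aside, than at the reactant end of the path. Take 100 steps computed alike whose labelled atoms bear over 0.10 e less charge, signs aside, at the transition state: acetonitrile in the conductor-like model lowers the barrier in 31 of them, leaves it about the same in 36 and raises it in 33; this step is among the 31 with the lower barrier; in SMD acetonitrile lowers this step's barrier.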